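The ring of atoms in which the bonds change is the place to start, and the reaction as drawn shows which atoms those are: `CC(C)O[C:1]#[C:2][CH2:3][O:7][CH:6]=[CH2:8]>>CC(C)O[C:1]([CH2:8][CH:6]=[O:7])=[C:2]=[CH2:3]`.

As drawn, from left to right, this step is a propargyl Claisen-type [3,3]-sigmatropic rearrangement to an allene.

Which atoms make up that ring? At the saddle point the reacting atoms form a ring of six atoms, and going round it they are C1, C2, C3, O7, C6 and C8.

What is the reactant? The reactant, `[CH2:8]=[CH:6][O:7][CH2:3][C:2]#[C:1]OC(C)C`, is an open chain with a carbon-carbon triple bond between C1 and C2. C3 is a methylene group on C2, and it carries O7. O7 is an ether oxygen that links C3 to C6, and C6 is double-bonded to C8, a methylene end. The chain therefore holds a vinyl ether at one end and an alkyne at the other.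

What is the product? The product, `[CH2:3]=[C:2]=[C:1]([CH2:8][CH:6]=[O:7])OC(C)C`, is an allene: C1, C2 and C3 are joined by two adjacent double bonds, and C3 is now a methylene end. C1 carries C8, a methylene group that links it to C6, and C6 with O7 is an aldehyde group.

Which bonds form and which break? One bond forms and one breaks. C8-C1 forms, a new carbon-carbon bond between the two ends of the chain of reacting atoms. O7-C3 breaks, and the ether link is lost.

What becomes of the other four bonds of the ring? C6-O7 rises to a double bond, and so does C3-C2. C8-C6 drops to a single bond. C2-C1 is a triple bond in the reactant and a double bond in the product. All six bonds of the ring change in the same step.

What stands on the reacting atoms? C1 bears the isopropoxy group through that group's oxygen, on both sides of the reaction, and this is the one group on any of the six atoms apart from hydrogen. C2 bears nothing beyond its two neighbours in the chain. C3 and C8 each carry two hydrogens, C6 carries one, and O7 carries none.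

A bond's progress is the share made of its change in Wiberg bond order from end to end of the path; the energies, electronic, in the gas phase, at B3LYP-D3(BJ)/def2-SVP, count from the minimum at the reactant end of the path. 24.2 kcal/mol up to the saddle point, -23.9 kcal/mol from end to end of the path. The saddle point in numbers: C8-C1 2.19 Å (bond order 0.32) and O7-C3 1.80 Å (bond order 0.51). 39%: so far, on the mean, the two forming and breaking bonds have come at the saddle point; over 120 steps of the class, computed alike, the median is 38%, and the middle eight tenths run from 32% to 41%: this step lies inside that span. Up to a reaction energy of -24.9 kcal/mol, their median, these steps make up the more downhill half, with saddle points at a median of 37%; the other half at 40%: in this class the bonds have come less far at the saddle points of the more downhill steps; this step is of the less downhill half. Three classes, computed alike and ordered by their median reaction energies, each with that median and, behind it, the median of how far the bonds have come at its saddle points: a loss of carbon dioxide from a dioxazolone to an isocyanate (the Lossen type), 65 steps: -46.0 kcal/mol, 45%; this step's class, 120 steps: -24.9 kcal/mol, 38%; a loss of carbon monoxide from a pyrrole-2,3-dione to an imidoylketene, 49 steps: +39.7 kcal/mol, 75%. On a next step of this step's class allow for 6 points to either side of the class's median: eight of ten or more of its steps lie within that; less far the more downhill that next step is. At the more reliable ωB97M-V/def2-TZVP the median reaction energy for the loss of carbon monoxide from a pyrrole-2,3-dione to an imidoylketene would be about +31 kcal/mol in place of +39.7 kcal/mol.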